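In `C[C:4](=[O:8])[CH-:2][N+:3]#[C:6]C1OCCO1>>C[c:4]1[o:8][c:6](C2OCCO2)[n:3][cH:2]1`, a methyl group sits on the carbonyl carbon C4, a single hydrogen on the anionic carbon C2, and a dioxolane ring on C6, joined through the ring carbon that bears both ring oxygens and one hydrogen. As drawn, from left to right, this step is a ring closure of a C-acyl nitrile ylide to an oxazole. The reactant is an open chain with a formal charge pair at its centre: C4 is bonded to C2, which bears the formal negative charge, and C2 is bonded to N3, which bears the formal positive charge and is triple-bonded to C6. Neither C4 nor C6 carries a hydrogen. The new bond, C6-O8, joins the carbonyl oxygen to the far end of that chain. C4-O8 drops to a single bond. C2-C4 rises to a double bond. C6-N3, a triple bond in the ylide, is drawn as a double bond in the oxazole. The oxazole is a neutral five-membered ring in which O8 is bonded to C4 and C6, and N3 to C2 and C6. The barriers told here are electronic energies, all at B3LYP-D3(BJ)/def2-SVP; the structures are the gas-phase ones throughout, and a solvent model is laid on them in single-point calculations; the zero of every barrier is the reactant at its lowest located minimum. In the gas phase this step's barrier is 2.4 kcal/mol; in a conductor-like polarizable continuum model of toluene it is 2.9 kcal/mol; the shift with the change of medium is +0.5 kcal/mol. With 38 steps of this class counted, the median shift of the barrier is +0.6 kcal/mol; eight of ten lie between +0.3 kcal/mol and +0.9 kcal/mol; this step, itself counted, lies within that span. Turning to a further step of this class, the barrier in the gas phase plus 0.6 kcal/mol serves as the estimate of the one in the conductor-like model of toluene; the margin that goes with the estimate is 0.3 kcal/mol, the farthest that the span runs from its median; what the margin covers is the shift's spread among the counted steps, not a model's error. This step's barrier by the rule is 2.4 kcal/mol plus 0.6 kcal/mol, which is 3.0 kcal/mol, while the conductor-like model of toluene gives 2.9 kcal/mol, and that leaves 0.1 kcal/mol, inside the margin; with nothing added the gap would be 0.5 kcal/mol.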